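The question: what path does the step `O=C(C(F)(F)F)[C:7]([CH:8]=[CH2:9])=[N+:5]=[N-:6]>>O=C(C(F)(F)F)[C:7]1=[CH:8][CH2:9][N:6]=[N:5]1` take from one end to the other, and how high is its barrier?

Answer. One bond has to be made and none has to be broken as drawn: C9-N6 forms. Of the bonds that stay, C9-C8 and C7-N5 each drop to a single bond and C8-C7 rises to a double bond. As drawn, from left to right, this step is a 1,5-electrocyclisation of a vinyldiazo compound to a 3H-pyrazole.

The reactant is open-chain. Its carbon C7 carries three things: the carbonyl carbon of a ketone whose other side is a trifluoromethyl group, the vinyl unit of C8 and C9, and the diazo unit of N5 and N6. N5 bears the formal positive charge and N6 the formal negative charge. The chain from C9 through C8, C7 and N5 to N6 has its two ends at C9 and N6, and these two atoms are the ones that meet. The drawn product holds a five-membered ring. Going round it, the atoms are C7, C8, C9, N6 and N5, and it bears no formal charges. No hydrogen changes its atom: C9 has two in both structures and C8 has one. The ketone stays on C7, and none of its bonds is among those that change.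

Two things have to be followed on the way: the energy and the distance between C9 and N6. For the energies, unless something else is named, an energy here is an electronic energy at B3LYP-D3(BJ)/def2-SVP in the gas phase, and a barrier is counted from the minimum at the reactant end of the path. For the bonds, by bond order is meant the Wiberg bond order in the IAO basis.

How many stages does the path have? The path has a single stage. The atoms to look at are C9 and N6, the pair that has to bond. At 5% of the stretch of the path in which the bonds change the electronic energy at B3LYP-D3(BJ)/def2-SVP in the gas phase is 16.0 kcal/mol above the minimum at the reactant end of the path, with C9-N6 at 2.54 Å (bond order 0.11).

Where does the transition state lie? The transition state lies at 48% of the stretch of the path in which the bonds change, and judged by how far the bond changes have come, the transition state is central. How high is that saddle point? The climb comes out as a barrier in electronic energy above the minimum at the reactant end of the path at B3LYP-D3(BJ)/def2-SVP in the gas phase that comes to 29.1 kcal/mol. Beside it stands a barrier in electronic energy above the minimum at the reactant end of the path at ωB97M-V/def2-TZVP//B3LYP-D3(BJ)/def2-SVP in the gas phase that comes to 29.3 kcal/mol.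

Where on the stretch does C9-N6 reach the middle of its change? C9-N6 reaches half of its change at 52% of the stretch of the path in which the bonds change. Once more the eye goes to C9 and N6. At 50% of the stretch of the path in which the bonds change the electronic energy at B3LYP-D3(BJ)/def2-SVP in the gas phase is 29.1 kcal/mol above the minimum at the reactant end of the path, with C9-N6 at 2.10 Å (bond order 0.51). At 50% of that stretch the path is not yet at its end: the energy there lies 26.8 kcal/mol above the minimum at the product end of the path. The calculation finds a reaction energy in electronic energy between the minima at the two ends of the path at B3LYP-D3(BJ)/def2-SVP in the gas phase that comes to 2.3 kcal/mol. With the geometries unchanged, a better level, ωB97M-V/def2-TZVP, gives this step a reaction energy of -5.2 kcal/mol. In electronic energy the step is therefore downhill, not uphill.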